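How high is the barrier, and what does the transition state look like, for the step `CC(C)[C:5](C)=[C:8]=O.CC(C)[CH:7]=[O:6]>>CC(C)[C@@:5]1(C)[C:8](=O)[O:6][C@@H:7]1C(C)C`?

On seeing the two structures, the forecaster thought that the central carbon C8 would attract the oxygen O6. As drawn, from left to right, this step is a [2+2] cycloaddition of a ketene with a carbonyl compound to a beta-lactone. Partner A is `C[C:5](=[C:8]=O)C(C)C`, which bears C5 and C8, and partner B is `CC(C)[CH:7]=[O:6]`, which bears O6 and C7. C5-C7 forms, and C8-O6 forms. C5-C8 drops to a single bond, and C7-O6 drops to a single bond. The product `CC(C)[C@H:7]1[O:6][C:8](=O)[C@:5]1(C)C(C)C` holds a four-membered ring. C5 bears a methyl and an isopropyl group, and C7 bears an isopropyl group.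

The forecaster reasoned that C7 would be the electrophilic end of the aldehyde and that C5 would carry enolate-like negative character. It expected C8-O6 to be the well developed contact at the saddle point. The forecaster expected C5-C7 to wait for the ketene to pyramidalise, and it judged that this contact would stay considerably longer than C8-O6. The groups on C5 and C7 should get in the way of the approach. The forecaster assumed that no Lewis acid or base would assist. It concluded that both circumstances would add to the barrier. One bond well developed beside another only beginning would put the transition state in the middle of the path.

Now the geometry of the saddle point. The optimised structure has C5-C7 measuring 2.31 Å at the transition state, and the forecast of 2.35 Å for C5-C7 was 0.04 Å too long, which counts as a hit. The other forming contact appears in the same structure, with C8-O6 measuring 1.86 Å, and the forecast of 1.80 Å for C8-O6 was 0.06 Å too short, which counts as a hit. The ring of the product carries C5-C7 measuring 1.56 Å at the product end of the path and C8-O6 measuring 1.36 Å. The path runs in one stage.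

How far have the bonds come at the saddle point? The charges are IAO charges and the bond orders are of Wiberg's kind, in the IAO basis, at B3LYP-D3(BJ)/def2-SVP. The new contacts show a bond order of 0.31 for C5-C7 at the transition state and a bond order of 0.39 for C8-O6. The two old multiple bonds stand at a bond order of 1.34 for C5-C8 and a bond order of 1.40 for C7-O6. Charge crosses between the molecules: partner A has given up 0.04 e of charge at the transition state, and partner B has taken up 0.04 e of charge at the transition state. On the frontier orbitals, the gap from the HOMO of partner A to the LUMO of partner B at B3LYP-D3(BJ)/def2-SVP, 5.2 eV, is smaller than the gap from the HOMO of partner B to the LUMO of partner A at B3LYP-D3(BJ)/def2-SVP, 6.1 eV. In terms of progress, on average the two forming bonds stand at 34% of their change in bond order at the transition state. The blind forecast that the transition state would be central does not hold: the saddle point is early.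

Then the energies. The level is PBE0-D3(BJ)/def2-SVP//B3LYP-D3(BJ)/def2-SVP in the gas phase and the energies are given in free energy (low modes after Grimme, 1 M), unless something else is named; a barrier is counted from the complex of the two partners. Both molecules pay for reaching their saddle-point shapes, and the electronic distortion energy of partner B at B3LYP-D3(BJ)/def2-SVP in the gas phase, 8.5 kcal/mol, is smaller than that of partner A, 20.7 kcal/mol. Against that stands an electronic interaction energy of -7.9 kcal/mol between the two distorted partners at the transition state at B3LYP-D3(BJ)/def2-SVP in the gas phase. For the step as a whole the calculation gives a reaction energy in free energy (low modes after Grimme, 1 M) between the minima at the two ends of the path at PBE0-D3(BJ)/def2-SVP//B3LYP-D3(BJ)/def2-SVP in the gas phase that comes to -30.1 kcal/mol. The climb itself comes out as a barrier of 27.1 kcal/mol in free energy (low modes after Grimme, 1 M) above the complex of the two partners at PBE0-D3(BJ)/def2-SVP//B3LYP-D3(BJ)/def2-SVP in the gas phase. The blind forecast of 33.0 kcal/mol for the barrier in free energy (low modes after Grimme, 1 M) above the complex of the two partners at PBE0-D3(BJ)/def2-SVP//B3LYP-D3(BJ)/def2-SVP in the gas phase was 5.9 kcal/mol too high.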